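`CCC/[N:6]=[C:7](\C)[CH:9]=[C:5](C)[CH3:4]>>CCC[NH:6]/[C:7](C)=[CH:9]\[C:5](C)=[CH2:4]`

`C[C:5]([CH3:4])=[CH:9]/[C:7](C)=[N:6]/c1ccc(F)cc1>>C[C:5](=[CH2:4])/[CH:9]=[C:7](/C)[NH:6]c1ccc(F)cc1`

Each of the two reactions drawn here, read from left to right, is a [1,5] sigmatropic shift of hydrogen from a methyl group, cis to the imine carbon and facing the lone pair of nitrogen, to the nitrogen of a 1-azadiene, giving a dienamine.

The single change between the two structures is the group on N6: a propyl group in the propyl member, a 4-fluorophenyl group in the 4-fluorophenyl member. In the propyl member, a straight chain of three carbons is joined to N6 through its terminal methylene carbon. In the 4-fluorophenyl member, a carbon of a benzene ring is bonded to N6, and the fluorine stands para to that carbon. Both reactants share one skeleton. N6 is double-bonded to C7, which carries a methyl group and is joined to C9. C9 bears one hydrogen and is double-bonded to C5, and C5 carries a methyl group and the methyl carbon C4, which holds H4. In both reactions H4-N6 forms and H4-C4 breaks. C4-C5 rises to a double bond, and so does C9-C7, while C5-C9 and C7-N6 each drop to a single bond. The varied group thus stands directly on a reacting atom: N6 is where the new bond to H4 closes. Each product has a terminal methylene carbon at C4 and an N6 bonded to the former H4, C7 and its propyl or 4-fluorophenyl group.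

Every barrier below is computed at B3LYP-D3(BJ)/def2-SVP in the gas phase; each structure is optimised at B3LYP-D3(BJ)/def2-SVP, and the harmonic frequencies are computed on it at the same level; the zero of both barriers is the reactant at its lowest located minimum; at 1.0 kcal/mol or less a gap counts as too close to call; the free energies are for 298.15 K, each molecule taken as an ideal gas at 1 atm.

In electronic energy the calculation gives 23.6 kcal/mol for the propyl member and 24.9 kcal/mol for the 4-fluorophenyl member; the gap is 1.3 kcal/mol, and the lower barrier is the propyl member's.

The barriers in free energy are 22.3 kcal/mol for the propyl member and 22.6 kcal/mol for the 4-fluorophenyl member; at 0.3 kcal/mol apart the two are too close to call.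

The propyl member's barrier moves by -1.3 kcal/mol from electronic energy to free energy, the 4-fluorophenyl member's by -2.3 kcal/mol; taken as the 4-fluorophenyl member's barrier less the propyl member's, the gap is +1.3 kcal/mol in electronic energy and +0.3 kcal/mol in free energy, a move of 1.0 kcal/mol.

Taking the counted pairs of the class together, 188 pairs of 146 reactions, by size, the median move is 1.9 kcal/mol for a barrier and 0.3 kcal/mol for a gap, and eight gaps of ten move by 0.7 kcal/mol or less; of the 106 pairs whose gap is called in electronic energy, the order in free energy is the same in 91, the reverse in none and too close to call in 15; this pair is one of those counted.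

If a further pair of this class is in question, the gap in electronic energy stands for the gap in free energy, give or take 0.7 kcal/mol in eight cases of ten; the barriers themselves move at least twice as far: 1.9 kcal/mol in the median against 0.3 kcal/mol; the 0.7 kcal/mol comes from the spread of the gaps' moves and says nothing of the error of the harmonic treatment.

This pair's gap moves by 1.0 kcal/mol, beyond the allowance of 0.7 kcal/mol; the pair's order, called in electronic energy, comes too close to call in free energy.

How often such an estimate holds was counted on some computed cases of the class; for further cases it may hold less often.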